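`c1cc([C@@H:5]2[CH:8]=[CH:6][CH2:4][N:7]=[N:3]2)co1`

As drawn, a furan ring sits on C5, joined through one of its beta carbons, while C4 bears two hydrogens and no substituent: `c1cc([C@@H:5]2[CH:8]=[CH:6][CH2:4][N:7]=[N:3]2)co1>>c1cc(/[CH:5]=[CH:8]\[CH:6]=[CH2:4])co1.[N:3]#[N:7]`. The step drawn here, read from left to right, is a retro-Diels-Alder loss of dinitrogen from a 3,6-dihydropyridazine to a diene. The reactant `[CH:6]1=[CH:8][C@@H:5](c2ccoc2)[N:3]=[N:7][CH2:4]1` is a six-membered ring of four carbons and two nitrogens. Going round it, C5 is bonded to N3, N3 to N7 by a double bond, N7 to C4, C4 to C6, C6 to C8 by a double bond, and C8 back to C5. C5 bears the furan ring and one hydrogen, and it is the one stereocentre of the molecule. C6 and C8 each bear one hydrogen, and N3 and N7 carry no substituent. The nitrogen pair is thus flanked by C5 on one side and by the methylene carbon C4 on the other, and the two ends of the pair differ only in what stands on those carbons. Two bonds break, C5-N3 and C4-N7, and N3 and N7 leave as dinitrogen `[N:3]#[N:7]`, with N7-N3 becoming its triple bond. In the carbon chain, C5-C8 rises to a double bond, C6-C4 rises to a double bond, and C8-C6 drops to a single bond. In the new diene `[CH2:4]=[CH:6]/[CH:8]=[CH:5]\c1ccoc1`, C5 bears the furan ring and one hydrogen and no nitrogen, the stereocentre is gone, the furan ring and C6 are drawn cis across C5-C8, and C4 is a terminal methylene carbon. No bond of the furan ring changes. Both barriers are electronic energies in the gas phase, counted from the reactant at its lowest located minimum, on geometries from B3LYP-D3(BJ)/def2-SVP. 8.5 kcal/mol at B3LYP-D3(BJ)/def2-SVP, 7.2 kcal/mol at B3LYP-D3(BJ)/def2-TZVP: this step's barrier moves by -1.3 kcal/mol between the two. The class's own record, 326 steps computed alike: a median move of -1.7 kcal/mol, eight of ten from -2.0 kcal/mol to -1.2 kcal/mol: this step lies inside that span. A next step of this class computed alike: its barrier at B3LYP-D3(BJ)/def2-SVP plus the class's median, give or take 0.5 kcal/mol, is what to expect at B3LYP-D3(BJ)/def2-TZVP: it held in eight of ten or more of these steps. For this step too the sum came within the allowance: 6.8 kcal/mol, 0.4 kcal/mol from its barrier at B3LYP-D3(BJ)/def2-TZVP.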